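Look at the two ends of the chain in `O=[C:6]=[CH:1]/[CH:4]=[CH:9]\[CH:3]=[CH:5]/OC(F)(F)F>>O=[C:6]1[CH:1]=[CH:4][CH:9]=[CH:3][C@@H:5]1OC(F)(F)F`: C6 is the central carbon of a ketene, double-bonded to oxygen and to C1, and C5 is an alkene carbon carrying a hydrogen and a trifluoromethoxy group. The step drawn here, read from left to right, is a six-electron ring closure of a dienylketene to a cyclohexa-2,4-dienone. Between these two ends run C1, C4, C9 and C3, each with one hydrogen and no other substituent. The chain's two alkene double bonds are C4-C9 and C3-C5, and C4-C9 is drawn cis, with C1 and C3 on one side of it. The one new sigma bond is C6-C5, which closes a six-membered carbon ring. C6-C1, C4-C9 and C3-C5 each drop to a single bond, while C1-C4 and C9-C3 each rise to a double bond. In the product, C6 is a ring ketone carbon bonded to C1 and C5, and C5 is a saturated ring carbon bearing a hydrogen and the trifluoromethoxy group. Barriers from the minimum at the reactant end of the path, in electronic energy, in the gas phase, on geometries optimised at B3LYP-D3(BJ)/def2-SVP. +3.6 kcal/mol: by so much this step's barrier moves from B3LYP-D3(BJ)/def2-SVP, 18.2 kcal/mol, to ωB97M-V/def2-TZVP, 21.8 kcal/mol. Its class, 62 steps computed alike, has a median of +3.7 kcal/mol for that change, with eight of ten from +3.3 kcal/mol to +3.9 kcal/mol: this step lies inside that span. The barrier at ωB97M-V/def2-TZVP of a next step computed alike is estimated by its barrier at B3LYP-D3(BJ)/def2-SVP with the class's median added, give or take 0.4 kcal/mol: of the steps counted, eight of ten or more bear that out. This step's own barriers, 18.2 kcal/mol at B3LYP-D3(BJ)/def2-SVP and 21.8 kcal/mol at ωB97M-V/def2-TZVP, differ by 3.6 kcal/mol; the class's median added gives a sum of 21.9 kcal/mol, 0.1 kcal/mol away: within the allowance. This step is not among the 62 steps counted.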